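On the left of the drawing, `N#Cc1ccc([C:7](=[O:8])[CH2:6][SiH3:4])cc1`, the silyl group sits on the methylene carbon C6. Next to C6 stands the carbonyl carbon C7, which holds the carbonyl oxygen O8 and a benzene ring with a cyano group para to C7. On the right, `N#Cc1ccc([C:7]([O:8][SiH3:4])=[CH2:6])cc1`, the same silicon, Si4, sits on O8, C6 has become a methylene end, and the ring and the cyano group stay as they were. Reading across, Si4-O8 forms and Si4-C6 breaks. C6-C7 rises to a double bond and C7-O8 drops to a single bond. The step drawn here, read from left to right, is a 1,3-shift of a silyl group from carbon to oxygen.

The saddle point and the minima on both sides were optimised at B3LYP-D3(BJ)/def2-SVP, and each other level is a single point on those geometries. That leaves plain questions for someone who has to quote a number. How high is the barrier for carrying Si4 from C6 over to O8? How far does that figure shift when only the level is changed and the structures stay put? Where does the product end up against the ketone? Energies are given in electronic energy at B3LYP-D3(BJ)/def2-SVP in the gas phase and a barrier is counted from the reactant at its lowest located minimum, unless something else is named.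

Take the shifts before the barriers themselves. For the first of the two single points, in electronic energy in the gas phase, the change from B3LYP-D3(BJ)/def2-SVP to M06-2X/6-31G(d)//B3LYP-D3(BJ)/def2-SVP lowers the barrier, counted from the reactant at its lowest located minimum, by 1.2 kcal/mol. For the second, in electronic energy in the gas phase, the change from B3LYP-D3(BJ)/def2-SVP to PBE0-D3(BJ)/def2-TZVP//B3LYP-D3(BJ)/def2-SVP lowers the barrier, counted from the reactant at its lowest located minimum, by 3.6 kcal/mol.

With those shifts in mind, the barrier for the silyl group itself comes next. Level after level on the same structures (the saddle point and the minima on both sides, from B3LYP-D3(BJ)/def2-SVP), the barrier in electronic energy above the reactant at its lowest located minimum in the gas phase reads 31.0 kcal/mol at B3LYP-D3(BJ)/def2-SVP, 29.8 kcal/mol at M06-2X/6-31G(d) and 27.4 kcal/mol at PBE0-D3(BJ)/def2-TZVP.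

The last question concerns the two ends of the path, the ketone and the product with its silicon on oxygen. The drawn step has a reaction energy of -5.7 kcal/mol at B3LYP-D3(BJ)/def2-SVP in the gas phase, in electronic energy, between the reactant and the product, each at its lowest located minimum. The first single point on those geometries gives a reaction energy of -6.5 kcal/mol at M06-2X/6-31G(d)//B3LYP-D3(BJ)/def2-SVP in the gas phase, in electronic energy, between the reactant and the product, each at its lowest located minimum. The second gives a reaction energy of -6.1 kcal/mol at PBE0-D3(BJ)/def2-TZVP//B3LYP-D3(BJ)/def2-SVP in the gas phase, in electronic energy, between the reactant and the product, each at its lowest located minimum.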